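`c1ccc(O/[CH:6]=[CH:7]\[CH2:2][O:5][C:8]#[N:9])cc1>>c1ccc(O[C@@H:6]([N:9]=[C:8]=[O:5])[CH:7]=[CH2:2])cc1`

`C1CCC(/[CH:6]=[CH:7]\[CH2:2][O:5][C:8]#[N:9])C1>>C1CCC([C@@H:6]([N:9]=[C:8]=[O:5])[CH:7]=[CH2:2])C1`

Each of the two reactions drawn here, read from left to right, is a [3,3]-sigmatropic rearrangement of an allylic cyanate or thiocyanate to an isocyanate or isothiocyanate.

The phenoxy member and the cyclopentyl member share one reacting chain. In each reactant, the methylene carbon C2 is bonded to O5, O5 is bonded to C8, and C8 is joined to N9 by a triple bond. C2 is also bonded to C7, and C7 is joined to C6 by a double bond. In both reactions, the new bond N9-C6 forms and the bond O5-C2 breaks. The reacting atoms N9, C8, O5, C2, C7 and C6 form a ring of six atoms at the transition state. C7-C6 drops to a single bond, while C2-C7 and C8-O5 each rise to a double bond. N9-C8 changes from a triple bond to a double bond. The one group that is changed stands on C6, an atom that gains a bond. In the phenoxy member, an oxygen links C6 to a benzene ring; in the cyclopentyl member, a carbon of a saturated five-membered ring is bonded directly to C6. Each product is an isocyanate: N9, C8 and O5 make up the isocyanate group, and C7 and C2 make up a terminal vinyl group. C6 carries that vinyl group, N9, a hydrogen and the changed group.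

The level and the medium stay the same throughout: B3LYP-D3(BJ)/def2-SVP, in the gas phase; the geometries come from B3LYP-D3(BJ)/def2-SVP for both kinds of energy, the harmonic frequencies from the same level; the two barriers have the same kind of zero: the reactant at its lowest located minimum; which barrier is the lower is said only for gaps over 1.0 kcal/mol; a free energy here means 298.15 K and an ideal gas at 1 atm for every molecule.

For the phenoxy member the barrier in electronic energy is 10.0 kcal/mol, for the cyclopentyl member it is 15.0 kcal/mol, a gap of 5.0 kcal/mol with the phenoxy member as the lower.

In free energy one finds a barrier of 10.0 kcal/mol for the phenoxy member and of 15.3 kcal/mol for the cyclopentyl member; the phenoxy member's is the lower by 5.3 kcal/mol.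

Going from electronic energy to free energy, the barrier of the phenoxy member moves by 0.0 kcal/mol, that of the cyclopentyl member by +0.3 kcal/mol; the gap between the two, counted as the cyclopentyl member's barrier less the phenoxy member's, changes from +5.0 kcal/mol to +5.3 kcal/mol, by 0.3 kcal/mol.

Among 209 counted pairs that 152 reactions of the class form, a barrier's move has a median size of 0.6 kcal/mol, a gap's move one of 0.4 kcal/mol, and eight of ten gaps move by no more than 1.1 kcal/mol; the order that is called in electronic energy, in 143 pairs, stands in free energy in 127, is turned round in none and is too close to call in 16; the count takes in this pair too.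

Where a further pair of the class comes in, the estimate of the gap in free energy is the gap in electronic energy, to within 1.1 kcal/mol in eight cases of ten; a barrier by itself moves by 0.6 kcal/mol in the median, more than a gap (0.4 kcal/mol) but less than twice as far; these numbers are on the change of the kind of energy alone, not on how true the harmonic treatment is.

The gap of this pair moves by 0.3 kcal/mol, which lies within the 1.1 kcal/mol that covers eight cases of ten; the order of the two holds, with the phenoxy member the lower in electronic energy as in free energy.

How often such an estimate holds was counted on some computed cases of the class; for further cases it may hold less often.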